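The bonds to be made and broken, named by their atom labels, can be read from the reaction as drawn: `O=[C:4](O)[CH2:3]/[C:7](O)=[CH:5]/O>>O=[C:4](O)[C@@:7]1(O)[C@H:5](O)[CH2:3]1`. A class means here the same pattern of bonds that form, break or change their order, between the same elements; its members are steps of two public data sets, computed anew.

What is the starting molecule? It is a neutral open chain of four carbon atoms, C4, C3, C7 and C5 in that order. C4 is the carbon of a carboxylic acid group and bears a carbonyl oxygen and a hydroxyl group. C3 is a methylene carbon that links this group to C7. C7 bears a hydroxyl group and is joined by a double bond to C5, which bears a hydroxyl group and one hydrogen, so the two doubly bonded carbons form an enediol. As drawn, the hydroxyl group on C5 stands trans to C3 across that double bond.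

Which bonds change? Two bonds form, C3-C5 and C4-C7. One bond breaks, C3-C4. C7-C5 drops to a single bond. All of these bonds join carbon to carbon.

What stays in place? No hydrogen changes its atom, and each hydroxyl group stays on its carbon. C3 keeps both of its hydrogens. The carboxylic acid group stays whole, with its two oxygens on C4.

What shape do the reacting atoms take on the way? At the saddle point they form a ring of four atoms.

What is new in the product? It is a cyclopropane, an isomer of the reactant, with a three-membered ring of C3, C5 and C7. C7 now bears the carboxylic acid group beside its hydroxyl group. C7 and C5 are stereocentres, each drawn with a defined configuration.

The geometries come from B3LYP-D3(BJ)/def2-SVP; the barriers, electronic energies in the gas phase, count from the minimum at the reactant end of the path.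

The barrier of this step: 79.8 kcal/mol at B3LYP/def2-SVP; 79.5 kcal/mol at B3LYP-D3(BJ)/def2-SVP; the move, -0.3 kcal/mol.

In its class, 256 steps computed alike, the same change comes to -0.5 kcal/mol in the median and to between -1.8 kcal/mol and +0.2 kcal/mol in eight of ten: this step lies inside that span.

A small median move, -0.5 kcal/mol: what counts on a next step of this class computed alike is the allowance, 1.3 kcal/mol around the barrier at B3LYP/def2-SVP with the median added: it held in eight of ten or more of these steps.

For this step too the sum came within the allowance: 79.3 kcal/mol, 0.2 kcal/mol from its barrier at B3LYP-D3(BJ)/def2-SVP; without the median added the miss is 0.3 kcal/mol; this step is one of the 256 steps counted.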